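The forecaster could see the two structures, the list of bonds that change, the level of theory and the medium. It could see no number from the calculation, neither an energy nor a length nor a bond order. All it had to work from was a drawing of each molecule.

Partner A is `C=[CH:4][NH2:2]`, which bears N2 and C4, and partner B is `N/[CH:9]=[CH:5]\O`, which bears C5 and C9. In partner A, C4 carries N2 as an amino group and is joined by a double bond to a methylene end. In partner B, C5 and C9 are joined by a double bond, with a hydroxyl group on C5 and an amino group on C9. Across the step, two bonds form, C5-C4 and C9-N2, and one breaks, N2-C4, while C5-C9 drops to a single bond. N2 therefore leaves C4 and lands on C9, and C4 is now tied to C5 and keeps its double bond to the methylene end. The product keeps the hydroxyl group on C5 and has both N2 and the other amino group on C9. The reacting atoms N2, C4, C5 and C9 make a ring of four atoms at the transition state.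

From this drawing one would expect a group transfer across a four-atom arrangement. The forecaster reasoned that such a transfer of a heavy atom would be costly. It argued that the forming and breaking bonds would line up poorly with the orbitals of the two double bonds. It thought that the moving amino group could bridge C4 and C9 only awkwardly. The substituents should offer only modest help by polarising partner B. The forecaster concluded that these costs would set the barrier, and it guessed a figure for it.

The forecaster assumed that bond forming and bond breaking would run in one concerted event. It reasoned, mistakenly, that the reaction would be roughly thermoneutral by bond count, though that count points downhill, with a net trade of a π bond for a stronger σ bond. It pictured the geometry as a balance between the bonds that form and the bond that breaks. It expected a central transition state. It guessed a length for the forming C5-C4 bond and a length for the breaking N2-C4 bond.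

Now to the computed path. Energies are given in electronic energy at ωB97M-V/def2-TZVP//B3LYP-D3(BJ)/def2-SVP in the gas phase, unless something else is named, and a barrier is counted from the separated molecules. For the four-atom ring the calculation gives a 61.8 kcal/mol barrier in electronic energy above the separated molecules at ωB97M-V/def2-TZVP//B3LYP-D3(BJ)/def2-SVP in the gas phase. The blind forecast of 58.0 kcal/mol for the barrier in electronic energy above the separated molecules at ωB97M-V/def2-TZVP//B3LYP-D3(BJ)/def2-SVP in the gas phase was 3.8 kcal/mol too low.

Next come the bonds at the saddle point, starting with the new carbon-carbon bond. The path ends with C5-C4 measuring 1.51 Å at the product end of the path, and the saddle point has C5-C4 measuring 1.60 Å at the transition state. The forecast of 2.05 Å for C5-C4 was 0.45 Å too long. The bond that breaks opens the path with N2-C4 measuring 1.39 Å at the reactant end of the path, and the saddle point has N2-C4 measuring 1.57 Å at the transition state. The forecast of 1.95 Å for N2-C4 was 0.38 Å too long. The other new bond ends the path with C9-N2 measuring 1.45 Å at the product end of the path, and the saddle point has C9-N2 measuring 1.96 Å at the transition state. N2-C4 at the transition state, 1.57 Å, is shorter than C9-N2, 1.96 Å.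

The frontier orbitals of the separated partners come next. The gap from the HOMO of partner A to the LUMO of partner B at B3LYP-D3(BJ)/def2-SVP, 6.8 eV, is larger than the gap from the HOMO of partner B to the LUMO of partner A at B3LYP-D3(BJ)/def2-SVP, 6.1 eV. Which way does charge pass between the two molecules at the saddle point? Bond orders are Wiberg bond orders in the IAO basis and charges are IAO charges, at B3LYP-D3(BJ)/def2-SVP. Partner B has given up 0.26 e of charge at the transition state, and partner A has taken up 0.26 e of charge at the transition state. Atom by atom, N2 carries -0.49 e on N2 at the reactant end of the path and -0.44 e on N2 at the transition state. C9 carries -0.08 e on C9 at the reactant end of the path and 0.04 e on C9 at the transition state.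

How far has each bond come by then? The saddle point has C5-C4 with a bond order of 0.85, C9-N2 with a bond order of 0.48 and N2-C4 with a bond order of 0.80. The bond between C5 and C9 shows C5-C9 with a bond order of 1.00. For the two new bonds, C5-C4 has covered 85% of the way to its product bond order, and C9-N2 has covered 47% of the way to its product bond order. For the bond that breaks, N2-C4 has covered 31% of the way to its product bond order. The three forming and breaking bonds have made 54% of their change in bond order on average. The blind forecast that the transition state would be central holds: the saddle point is central.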